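`C[C:5]#[N+:2][O-:3].COB(OC)[C:7]#[CH:1]>>COB(OC)[c:7]1[c:5](C)[n:2][o:3][cH:1]1`

`FC(F)(F)[C:5]#[N+:2][O-:3].COB(OC)[C:7]#[CH:1]>>COB(OC)[c:7]1[c:5](C(F)(F)F)[n:2][o:3][cH:1]1`

The two reactions drawn here belong to one class: read from left to right, each is a 1,3-dipolar cycloaddition of a nitrile oxide to an alkyne.

In the methyl member and the trifluoromethyl member alike, the alkyne is dimethyl ethynylboronate: C7 carries a boron atom bearing two methoxy groups, C1 carries a hydrogen atom, and a triple bond joins C7 to C1. The second partner in each reaction is a nitrile oxide with the chain C5, N2, O3. C5 is triply bonded to N2, which bears a formal positive charge, and N2 is singly bonded to O3, which bears a formal negative charge. Two bonds form in each reaction, C5-C7 and O3-C1, and no bond breaks as drawn. C5-N2 and C7-C1, drawn as triple bonds in the reactants, are drawn as double bonds of the ring in the product. The one group that is changed stands directly on C5, a reacting atom that gains a bond: a methyl group in the methyl member, a trifluoromethyl group in the trifluoromethyl member. Each product is an isoxazole, a five-membered ring of C7, C5, N2, O3 and C1. The boron group stays on C7, the hydrogen atom stays on C1, and the changed group stays on C5.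

Two barriers that lie 1.0 kcal/mol or less apart count as too close to call; both members' barriers are counted from the separated molecules; the level B3LYP-D3(BJ)/def2-SVP and the gas phase apply to every barrier here; both kinds of energy are computed on one set of geometries, optimised at B3LYP-D3(BJ)/def2-SVP, with the harmonic frequencies from there; for the free energies every molecule counts as an ideal gas at 1 atm and 298.15 K; two freely moving molecules have become one body at the saddle point, which trades translation and rotation for vibration, and the free energy counts this trade where the electronic energy does not.

In electronic energy one finds a barrier of 8.3 kcal/mol for the methyl member and of 5.3 kcal/mol for the trifluoromethyl member, a gap of 3.0 kcal/mol with the trifluoromethyl member as the lower.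

In free energy, the methyl member has a barrier of 18.6 kcal/mol and the trifluoromethyl member one of 19.2 kcal/mol: the two lie 0.6 kcal/mol apart, too close to call.

From electronic energy to free energy the methyl member's barrier moves by +10.3 kcal/mol and the trifluoromethyl member's by +13.9 kcal/mol; with its sign, as the trifluoromethyl member's barrier less the methyl member's, the gap reads -3.0 kcal/mol and then +0.6 kcal/mol: a move of 3.6 kcal/mol.

With 182 pairs of 139 reactions of this class counted, the same change of the kind of energy moves a barrier by 12.2 kcal/mol in the median and a pair's gap by 0.6 kcal/mol, sizes without sign; eight of ten gaps move by 1.2 kcal/mol or less; of the 99 pairs whose gap is called in electronic energy, the order in free energy is the same in 81, the reverse in 1 and too close to call in 17; this pair is one of those counted.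

As for a further pair of this class, the estimate of the gap in free energy is the gap in electronic energy, to within 1.2 kcal/mol in eight cases of ten; the barriers themselves move at least twice as far: 12.2 kcal/mol in the median against 0.6 kcal/mol; none of these numbers says how accurate the harmonic treatment is.

Here the gap moves by 3.6 kcal/mol, which is beyond the allowance of 1.2 kcal/mol; and the order that is called in electronic energy cannot be called in free energy.

How often such an estimate holds was counted on some computed cases of the class; for further cases it may hold less often.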